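The bonds to be made and broken go by the atom labels in this drawing: `COCC[C:6][O:3]C.C[SiH3:5]>>COCC[C@@H:6]([O:3]C)[SiH2:5]C`. The step drawn here, read from left to right, is an insertion of a singlet carbene into the Si-H bond of a hydrosilane. On the left, the carbene carbon C6 has two neighbours: the methoxy oxygen O3 and a two-carbon chain that ends in a second methoxy group. Its partner is methylsilane, whose silicon Si5 carries a methyl group and three hydrogens, H5 among them. On the right stands a single molecule. Two bonds are new there, C6-Si5 and C6-H5, and one is gone, Si5-H5: H5 passes from Si5 to C6. C6 now has four different neighbours, namely O3, the chain, the former H5 and Si5, and it is drawn as a stereocentre of one definite handedness. Si5 bears C6, its methyl group and two hydrogens. By reaction energy is meant the difference between the separate, relaxed molecules of the two sides; the geometries come from B3LYP-D3(BJ)/def2-SVP and stay the same at both levels; all energies are electronic energies in the gas phase. This step's reaction energy is -68.3 kcal/mol at M06-2X/def2-TZVP and -66.2 kcal/mol at ωB97M-V/def2-TZVP; the shift is +2.1 kcal/mol. For this class (39 counted steps), the median shift is +1.9 kcal/mol, with eight of ten between +1.4 kcal/mol and +2.4 kcal/mol; this step, one of those counted, lies inside that span. As to a further step of the class, its reaction energy at M06-2X/def2-TZVP plus 1.9 kcal/mol stands for the one at ωB97M-V/def2-TZVP, usually to within 0.5 kcal/mol (how far that span reaches from its median); such a margin covers the move from one level to the other and says nothing of the error left at the second. For this step the rule yields -68.3 kcal/mol plus 1.9 kcal/mol, that is -66.4 kcal/mol; at ωB97M-V/def2-TZVP the calculation gives -66.2 kcal/mol; the difference, 0.2 kcal/mol, is inside the margin.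

How often such an estimate holds was counted on some computed cases of the class; for further cases it may hold less often.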